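The groups on the reacting atoms can be read straight off the drawing of this reaction: `C/[N:8]=[C:2](\c1ccc(C#N)cc1)[O:9][c:1]1ccccc1>>C[N:8]([C:2](c1ccc(C#N)cc1)=[O:9])[c:1]1ccccc1`. The step drawn here, read from left to right, is a Chapman rearrangement. On the left, C1 is a ring carbon of an unsubstituted phenyl group, and through C1 that ring is tied to O9. The two ring carbons next to C1 carry hydrogen and no substituent. O9 is singly bonded to C2 as well. C2 carries a second benzene ring, one with a cyano group at the para position, and it is doubly bonded to N8. N8 bears a methyl group as its other substituent. This molecule is an aryl imidate: one carbon with an oxygen and a nitrogen on it, the oxygen capped by phenyl and the nitrogen by methyl. On the right stands an amide. N8 now holds three carbon groups: the methyl group, the phenyl ring through C1, and C2. C2 is the carbonyl carbon, with O9 as its oxygen and the cyano-substituted ring as its remaining partner. O9 has C2 as its one neighbour. Reading from left to right, C1-N8 is the new bond and C1-O9 breaks. The old partner and the new partner of C1 are both attached to C2. O9-C2 rises to a double bond, and C2-N8 drops to a single bond. The geometries come from B3LYP-D3(BJ)/def2-SVP and stay the same at both levels; by reaction energy is meant the difference between the reactant and the product, each at its lowest located minimum; electronic energies in the gas phase are used throughout. This step's reaction energy is -19.3 kcal/mol at B3LYP/def2-SVP and -22.6 kcal/mol at B3LYP-D3(BJ)/def2-SVP: the reaction energy shifts by -3.3 kcal/mol. Within the class, over 151 counted steps, shifts run from -3.4 kcal/mol to -1.7 kcal/mol in eight cases of ten, with a median of -2.4 kcal/mol; this step is among those counted and lies inside that span. For a further step of this class, the class's rule gives that step's reaction energy at B3LYP-D3(BJ)/def2-SVP as the one at B3LYP/def2-SVP less 2.4 kcal/mol, give or take 1.0 kcal/mol, that span's farthest reach from its median; that margin is on the change of level alone. On this step: -19.3 kcal/mol less 2.4 kcal/mol gives -21.7 kcal/mol, where B3LYP-D3(BJ)/def2-SVP gives -22.6 kcal/mol, a gap of 0.9 kcal/mol, inside the margin.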